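`c1ccc([C:6]#[N+:7][S-:5])cc1.C1CC1[C:8]#[CH:1]>>c1ccc(-[c:6]2[n:7][s:5][cH:1][c:8]2C2CC2)cc1`

`Fc1ccccc1[C:6]#[N+:7][S-:5].C1CC1[C:8]#[CH:1]>>Fc1ccccc1-[c:6]1[n:7][s:5][cH:1][c:8]1C1CC1`

Read from left to right, both reactions drawn here are of one class: each is a 1,3-dipolar cycloaddition of a nitrile sulfide to an alkyne.

The single change between the two structures is one atom on the benzene ring: the phenyl member has a hydrogen at the position where the 2-fluorophenyl member has a fluorine. In each member the first reactant is a nitrile sulfide, a chain of three atoms in which C6 is triple-bonded to N7 and N7 is bonded to S5, with a formal positive charge on N7 and a formal negative charge on S5. The second reactant is the same in both members: cyclopropylacetylene, a terminal alkyne whose triple bond joins C8, which carries a cyclopropyl ring, to C1, which carries a hydrogen. In both members two bonds form, C6-C8 and S5-C1, and no bond is drawn as breaking. The group that varies stands directly on C6, an atom that takes up a new bond, and its fluorine sits on the ring carbon next to the one bonded to C6. Each product is a neutral isothiazole, a five-membered ring of S5, N7, C6, C8 and C1. The aryl group remains on C6, the cyclopropyl ring on C8 and the hydrogen on C1.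

No lower barrier is named where the two lie within 1.0 kcal/mol; one set of geometries, from B3LYP-D3(BJ)/def2-SVP, serves both kinds of energy, and the harmonic frequencies come from there too; either member's barrier starts from the separated molecules; all barriers here come from one level, B3LYP-D3(BJ)/def2-SVP, in the gas phase; for the free energies every molecule counts as an ideal gas at 1 atm and 298.15 K; from two separated molecules a barrier in free energy also counts the free motion that is lost when the two move as one at the saddle point, which the electronic energy leaves out.

The barriers in electronic energy are 8.8 kcal/mol for the phenyl member and 7.7 kcal/mol for the 2-fluorophenyl member; the 2-fluorophenyl member's is the lower by 1.1 kcal/mol.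

The phenyl member comes to a barrier of 21.1 kcal/mol in free energy, the 2-fluorophenyl member to one of 21.0 kcal/mol; the gap, 0.1 kcal/mol, is too close to call.

With the change of the kind of energy the phenyl member's barrier moves by +12.3 kcal/mol and the 2-fluorophenyl member's by +13.3 kcal/mol; the gap, the 2-fluorophenyl member's barrier less the phenyl member's, goes from -1.1 kcal/mol to -0.1 kcal/mol: a move of 1.0 kcal/mol.

Across 343 counted pairs of 273 reactions in this class, barriers move by 11.8 kcal/mol in the median, gaps by 0.4 kcal/mol, each taken without its sign; in eight of ten pairs the gap moves by 1.0 kcal/mol at most; of the 116 pairs whose gap is called in electronic energy, the order in free energy is the same in 84, the reverse in none and too close to call in 32; this pair is one of those counted.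

When a further pair of the class is taken up, carry the gap over from electronic energy to free energy unchanged and allow 1.0 kcal/mol, which covers eight cases of ten; a barrier by itself moves by 11.8 kcal/mol in the median, at least twice as far as a gap (0.4 kcal/mol); these numbers leave aside how near the harmonic treatment comes to the truth.

For this pair the gap's move is 1.0 kcal/mol: within the 1.0 kcal/mol that covers eight cases of ten; the pair's order, called in electronic energy, comes too close to call in free energy.

How often such an estimate holds was counted on some computed cases of the class; for further cases it may hold less often.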